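`[CH2:4]1[CH:5]([c:9]2cc3cc(C(=O)N4CCC(CC4)N4C(OCc5c4cccc5)=O)ccc3o2)[CH2:7][CH2:2][N:1]([CH2:3]1)[C:6]([CH3:8])=O`

I begin with the neighbours of the ring. An acetyl group sits on N1, joined through C6, with C8 as its methyl carbon. A benzofuran sits on C5, joined through C9. Beyond it, an amide leads to another piperidine and a cyclic carbamate. Here is the whole molecule: `[CH2:4]1[CH:5]([c:9]2cc3cc(C(=O)N4CCC(CC4)N4C(OCc5c4cccc5)=O)ccc3o2)[CH2:7][CH2:2][N:1]([CH2:3]1)[C:6]([CH3:8])=O`. The moving part is the ring itself: C3-C4-C5-C7-C2-N1. What happens here is a piperidine ring moving out of its chair. I trace the ring from N1 through C3 to C5, then back through C7 and C2. Behind both geometries and energies stands OrbMol v2 (a neural network potential).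

The forecaster began from the familiar cyclohexane picture of chair, half-chair-like saddle and twist-boat. The acetyl group was taken to hold N1 nearly planar, with C6 in the plane of C2, C3 and N1, and that flattening seemed to spare the ring a stiff torsional penalty, so both energies were shaded slightly downward. Much of the eclipsing was judged already present around N1, which left the cost on the C3-C4, C4-C5, C5-C7 and C7-C2 torsions. The benzofuran on C5 was thought to add little, as it could turn away from contacts in the twist-boat. The carbonyl oxygen and the C8 methyl group still pressed on the hydrogens at C2 and C3, but that strain looked likely to change only a little on twisting, perhaps easing. The remote amide, the other piperidine and the cyclic carbamate seemed too far away to matter beyond faint dispersion changes. The forecaster committed to a barrier a little under the cyclohexane value and a twist-boat a little below its cyclohexane energy too.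

Now I read the calculation. A chair stands at the start and a twist-boat at the end. In the chair, C9 on C5 is equatorial. In the chair the ring's puckering amplitude is 0.56 Å, at the saddle point 0.61 Å, in the twist-boat 0.76 Å. In the chair the total of the bond angles around N1 is about 360°, at the saddle point 360°, in the twist-boat about 360°. The tilt about C6-N1, counted from flat, measures about 0° in the transition structure. I turn to the energies. The scale is gas-phase electronic energy, from the starting minimum. The ring faces a 7.3 kcal/mol barrier. The path started from a single initial conformer. The second minimum sits 4.6 kcal/mol above the first. The twist-boat then faces a barrier of 2.7 kcal/mol for the way back. The potential was fitted to ωB97M-V/def2-TZVPD. Now I score the forecast. The guess of 9.6 kcal/mol for the barrier proved 2.3 kcal/mol too high. For end minus start the guess, 4.6 kcal/mol, equals what was computed. I mark where this run ends. The step stops before the other chair, which was left out.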